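`CN(C)C(=O)[CH2:3][CH2:1][S@@:8](C)=[O:6]`

Bonds in play, for my notes: H3-O6, H3-C3 and C1-S8, all read off `CN(C)C(=O)[CH2:3][CH2:1][S@@:8](C)=[O:6]>>CN(C)C(=O)[CH:3]=[CH2:1].C[S:8][OH:6]`. As drawn, from left to right, this step is a sulfoxide syn elimination. On the left stands one molecule, `CN(C)C(=O)[CH2:3][CH2:1][S@@:8](C)=[O:6]`: a dimethylamide whose carbonyl carbon carries a two-carbon chain, C3 and then C1. The chain ends at S8, which is double-bonded to O6 and carries a methyl group. Note the stereo mark: the left side draws S8 as a stereocentre, and the right side has no such mark there. On the right stand two molecules. One is `[CH2:1]=[CH:3]C(=O)N(C)C`, the dimethylamide of acrylic acid, with C1 as the methylene end of its alkene. The other is `C[S:8][OH:6]`, methanesulfenic acid: S8 still bears its methyl group, is singly bonded to O6, and O6 bears the former H3. Now the bond changes, one at a time. H3-O6 is the one new bond. H3-C3 breaks, and C3 has two hydrogens on the left, H3 among them, and one on the right. C1-S8 breaks, which separates the sulfur fragment from the carbon chain. C3-C1 rises to a double bond. The dimethylamide carbonyl sits directly on C3, the carbon bearing H3, and S8 sits on the neighbouring carbon C1. Both reaction energies are differences between the separate, relaxed molecules of the two sides, product side less reactant side; throughout this class one molecule becomes two; geometries, harmonic frequencies and energies are all computed at B3LYP-D3(BJ)/def2-SVP in the gas phase; 298.15 K, every species an ideal gas at 1 atm. This step has an electronic reaction energy of 16.4 kcal/mol; in free energy it stands at -0.4 kcal/mol: a correction of -16.8 kcal/mol. -14.5 kcal/mol is the entropy term by itself: splitting one molecule into two trades vibration for translation and rotation; the remaining -2.3 kcal/mol of the correction comes from zero-point energy and thermal enthalpy. For the 8,144 computed steps of whatever class in which one molecule becomes two, the largest with 24 non-hydrogen atoms, the correction has a median of -15.1 kcal/mol, and four in five lie between -17.1 kcal/mol and -13.3 kcal/mol; for a similar step of a class not counted here: take 15.1 kcal/mol off its electronic reaction energy; margin 2.0 kcal/mol. The margin is too narrow for some kinds of splitting, though, which take off about 18 kcal/mol. Among 93 counted steps of this class the median correction is -15.5 kcal/mol; -17.1 kcal/mol to -14.4 kcal/mol holds four in five; the step told here stands inside that range. On a further step of the class the estimate of the reaction energy in free energy is its electronic reaction energy less 15.5 kcal/mol, give or take 1.6 kcal/mol, that range's farthest reach from its median; such a margin covers the correction alone and says nothing of how accurate either reaction energy is. Here the rule by the count of molecules yields 1.3 kcal/mol and the calculation -0.4 kcal/mol: a gap of 1.7 kcal/mol, inside that rule's margin of 2.0 kcal/mol. The class's rule on this step: 16.4 kcal/mol less 15.5 kcal/mol gives 0.9 kcal/mol, 1.3 kcal/mol from the computed -0.4 kcal/mol, inside the class's margin of 1.6 kcal/mol; of the two the class's rule lands nearer. With the geometries unchanged, a better level, ωB97M-V/def2-TZVP, gives this step an electronic reaction energy of +22.4 kcal/mol. In free energy that makes +5.6 kcal/mol, which is uphill, not downhill.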